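The bond to be made in `N#[C:9]/[C:5](=[CH:3]/N)[NH2:7]>>N#[C:9][CH:3](N)[C-:5]=[NH2+:7]` is C3-C9, and the bond to be broken is C5-C9. A class here gathers steps in which the same bonds change; in this step a carbon-carbon bond forms, a carbon-carbon bond breaks, a carbon-nitrogen single bond becomes a double bond and a carbon-carbon double bond becomes a single bond; its fellow members are steps that start from one molecule, from a public data set, recomputed here. The class takes in which changing bonds share an atom and leaves out all else in a structure; in size the members go up to 10 non-hydrogen atoms. The reactant is an open-chain nitrile with a carbon chain C3, C5, C9 and a double bond between C3 and C5. C3 carries one hydrogen and an unlabelled amino group. C5 carries the amino group of N7 and the cyano group, of which C9 is the carbon. The cyano group shifts from C5 to the neighbouring C3, and C9 is the atom that changes partners. At the transition state C3, C5 and C9 form a three-membered ring, with N7 outside it. In the same step C5-N7 rises to a double bond and C5-C3 drops to a single bond. The product has the cyano group on C3, which now bears four single-bonded neighbours: hydrogen, the amino group, C9 and C5. C5 now bears no hydrogen and has two neighbours, C3 and N7, with a formal negative charge. N7 carries two hydrogens and a formal positive charge, and the two charges stand on the double-bonded pair C5 and N7. Measured from the minimum at the reactant end of the path, the two barriers share one level, B3LYP-D3(BJ)/def2-SVP in the gas phase, which also gave geometries and harmonic frequencies; in this class one molecule passes through the saddle point. Vibrations keep half a quantum each even at absolute zero: the zero-point energy; its change on the way to the saddle point goes into the barrier. With zero-point energy the barrier of this step reads 65.5 kcal/mol, in electronic energy 67.2 kcal/mol: they differ by the correction, -1.7 kcal/mol. Counted over 110 of the class's steps, the correction has a median of -2.0 kcal/mol; the middle four fifths reach from -2.6 kcal/mol to -1.6 kcal/mol; the step told here lies inside that range. On a further step of the class take 2.0 kcal/mol off the electronic barrier and keep a margin of 0.6 kcal/mol: that held in at least four of five counted steps. Tried on this step: 67.2 kcal/mol with 2.0 kcal/mol taken off comes to 65.2 kcal/mol; the calculation gives 65.5 kcal/mol: 0.3 kcal/mol off, inside the margin.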